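Seeing `FC(F)(F)c1cccc([N:6]=[N+:8]=[N-:5])c1.C[C:3]#[CH:1]>>C[c:3]1[n:6](-c2cccc(C(F)(F)F)c2)[n:8][n:5][cH:1]1`, the forecaster judged that the electronic match of the two molecules would be mediocre.

As drawn, from left to right, this step is a 1,3-dipolar cycloaddition of an azide to an alkyne.

Partner A is `[N-:5]=[N+:8]=[N:6]c1cccc(C(F)(F)F)c1`, which bears N5, N6 and N8, and partner B is `[CH:1]#[C:3]C`, which bears C1 and C3. The chain of partner A runs N6, N8, N5, with a formal positive charge on N8 and a formal negative charge on N5. N6 is joined to the aryl ring, and the trifluoromethyl group stands meta to it on that ring. Partner B has a triple bond between C3 and C1; the methyl group stands on C3, and C1 carries the hydrogen. As drawn, two bonds form, N6-C3 and N5-C1. They close a five-membered ring of N6, N8, N5, C1 and C3. In that ring C3 sits beside N6, C1 sits beside N5, and N8 lies between the two nitrogen atoms. The bonds to the aryl ring and to the methyl group are drawn alike on both sides.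

The forecaster reasoned that the trifluoromethyl group would draw electron density away inductively. It expected the orbitals of partner A to sit slightly lower, which would help partner A accept from partner B. It thought partner B a poor donor. The forecaster inferred that the addition would be slow at room temperature. It guessed one figure for the free-energy barrier above the complex of the two partners.

For the transition state the forecaster pictured two unequal bonds. It reasoned that N5-C1 would join the two ends free of substituents, and it mistook N5 for the more nucleophilic end of the azide, which is in fact the substituted nitrogen, N6. It expected N6-C3 to be the longer bond, with the methyl group meeting the aryl ring there and, on that mistaken premise, N6 the less reactive nitrogen. It judged that both lengths would lie in the normal range for bond formation of this kind. It concluded that the transition state would be central despite a strongly exergonic ring closure.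

What follows rests on one calculated path for this one pair of partners. Of its shape, the path runs in one stage. The saddle point on that path carries a single imaginary frequency of 410i cm-1.

Energies come next, and here the level is ωB97M-V/def2-TZVP//B3LYP-D3(BJ)/def2-SVP in the gas phase, energies are told in free energy (low modes after Grimme, 1 M) and a barrier is measured from the complex of the two partners, save where something else is named. The height of the saddle point comes out as a 26.4 kcal/mol barrier at ωB97M-V/def2-TZVP//B3LYP-D3(BJ)/def2-SVP in the gas phase, in free energy (low modes after Grimme, 1 M), above the complex of the two partners. The blind forecast of 27.0 kcal/mol for the barrier in free energy (low modes after Grimme, 1 M) above the complex of the two partners at ωB97M-V/def2-TZVP//B3LYP-D3(BJ)/def2-SVP in the gas phase was 0.6 kcal/mol too high, which counts as a hit. For the step as a whole the calculation adds a -58.5 kcal/mol reaction energy at ωB97M-V/def2-TZVP//B3LYP-D3(BJ)/def2-SVP in the gas phase, in free energy (low modes after Grimme, 1 M), between the minima at the two ends of the path.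

Frontier orbitals can be read at this point. Partner A has the HOMO of partner A at -6.8 eV at B3LYP-D3(BJ)/def2-SVP and the LUMO of partner A at -1.6 eV at B3LYP-D3(BJ)/def2-SVP. Partner B has the HOMO of partner B at -7.3 eV at B3LYP-D3(BJ)/def2-SVP and the LUMO of partner B at 1.3 eV at B3LYP-D3(BJ)/def2-SVP. Set crosswise, the gap from the HOMO of partner B to the LUMO of partner A at B3LYP-D3(BJ)/def2-SVP, 5.7 eV, is smaller than the gap from the HOMO of partner A to the LUMO of partner B at B3LYP-D3(BJ)/def2-SVP, 8.1 eV.

Attention then passes to the geometry of the saddle point, where the two new bonds are open to inspection. The optimised structure has N6-C3 at 2.31 Å at the transition state. The forecast of 2.32 Å for N6-C3 was 0.01 Å too long, which counts as a hit. The same structure also contains N5-C1 at 2.07 Å. The forecast of 2.15 Å for N5-C1 was 0.08 Å too long, which counts as a hit. Both distances can be set against the closed ring, which has N6-C3 at 1.37 Å at the product end of the path and N5-C1 at 1.36 Å. Motion along the imaginary mode can be apportioned as well: N6-C3 makes up 30% of the stretching of the two forming bonds in the imaginary mode, and N5-C1 makes up 70% of the stretching of the two forming bonds in the imaginary mode.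

Distances are one measure of the saddle point, and the electron distribution offers another. Here by bond order is meant the Wiberg bond order in the IAO basis, by charge the IAO charge, at B3LYP-D3(BJ)/def2-SVP. The new bonds appear as N6-C3 with a bond order of 0.23 at the transition state and N5-C1 with a bond order of 0.35. Within partner A the chain carries N6-N8 with a bond order of 1.41 and N8-N5 with a bond order of 2.10. The carbon-carbon bond of partner B carries C3-C1 with a bond order of 2.51. Progress can be stated directly: N6-C3 has covered 19% of the way to its product bond order, and N5-C1 has covered 26% of the way to its product bond order. The two forming bonds have made 22% of their change in bond order on average. On the position of the saddle point along the path, the blind forecast that the transition state would be central does not hold: the transition state is early.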